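The question: how large is the difference in this step's barrier between two kinds of calculation, what sign does it carry, how does it stand among steps of its class, and what allowance belongs on a next step? As drawn in `C=[C:4](N)[CH:7]([OH:8])[C:9](C)=[O:5]>>C=[C:4](N)[C:9](C)([OH:5])[CH:7]=[O:8]`, C7 bears a hydroxyl group, O8 with H8, and one hydrogen; its neighbour C4 bears an amino group and a double bond to a terminal methylene; its other neighbour C9 bears a methyl group and the carbonyl oxygen O5. In this step, as in every member of its class, a carbon-carbon bond forms, a hydrogen-oxygen bond forms, a carbon-carbon bond breaks, a hydrogen-oxygen bond breaks, a carbon-oxygen single bond becomes a double bond and a carbon-oxygen double bond becomes a single bond; the members are steps that start from one molecule, all from two public data sets and recomputed here. The class takes in which changing bonds share an atom and leaves out all else in a structure; in size the members go up to 10 non-hydrogen atoms. The reactant is an alpha-hydroxy ketone with an aminovinyl group on C7. The carbon-carbon bond that breaks is C7-C4 and the one that forms is C9-C4, which hands the aminovinyl group from C7 to the carbonyl carbon C9. The hydrogen H8 passes from O8 to O5: O8-H8 breaks and O5-H8 forms. C7-O8 rises to a double bond and C9-O5 drops to a single bond. At the saddle point the reacting atoms form a ring of six atoms: C4, C7, O8, H8, O5 and C9. The product `C=[C:4](N)[C:9](C)([OH:5])[CH:7]=[O:8]` is an alpha-hydroxy aldehyde, in which C9 now bears the aminovinyl group and a hydroxyl group, and C7 is the aldehyde carbon. Both barriers are electronic energies in the gas phase, counted from the minimum at the reactant end of the path, on geometries from B3LYP-D3(BJ)/def2-SVP. -0.5 kcal/mol: by so much this step's barrier moves from B3LYP/def2-SVP, 45.6 kcal/mol, to B3LYP-D3(BJ)/def2-SVP, 45.1 kcal/mol. That move has a median of -0.9 kcal/mol in its class (178 steps computed alike) and runs from -1.9 kcal/mol to 0.0 kcal/mol in eight of ten: this step lies inside that span. Here the allowance outweighs the class's median move, -0.9 kcal/mol; the barrier at B3LYP-D3(BJ)/def2-SVP of a next step computed alike is estimated by its barrier at B3LYP/def2-SVP with the class's median added, give or take 1.0 kcal/mol: eight of ten or more of the counted steps lay inside. Left as it stands, this step's 45.6 kcal/mol at B3LYP/def2-SVP lies 0.5 kcal/mol from its barrier at B3LYP-D3(BJ)/def2-SVP; adding the median gives 44.7 kcal/mol and leaves 0.4 kcal/mol: within the allowance. This step is itself among the 178 steps counted.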